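How high is the barrier of the step `c1ccc([C:9]#[N+:4][S-:8])cc1.C[C:2](c1ncco1)=[CH2:7]>>C[C@@:2]1(c2ncco2)[C:9](c2ccccc2)=[N:4][S:8][CH2:7]1`, and how far does that number depend on the level of theory?

In the first reactant, C9 carries a phenyl ring and is triple-bonded to N4, which bears S8; N4 is formally positive and S8 formally negative. In the alkene, C2 carries a methyl group and an oxazole ring, and C7 is an unsubstituted methylene end. C9-C2 and S8-C7 form, and a five-membered ring closes. C2-C7 drops to a single bond, and C9-N4 is drawn triple on the left and double on the right. As drawn, from left to right, this step is a 1,3-dipolar cycloaddition of a nitrile sulfide to an alkene.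

From the structures the forecaster expected a soft dipole with a small orbital gap toward the alkene, and it expected a fast addition. It reasoned that the oxazole ring would lower the empty orbital of the alkene. It argued that C9 would have to bring its phenyl ring past the methyl group and the oxazole ring at C2. It concluded that this pairing, which it mistakenly thought would also run against the polar preference (the dipole's nucleophilic end, S8, in fact meets the alkene's electrophilic end, C7), would raise the barrier. It reasoned that two pi bonds would be traded for two sigma bonds. It judged the dipole to be a high-energy species, and it expected the sulfur-nitrogen bond to gain much as a normal single bond in the ring. It concluded that the step would release a great deal of energy.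

For the energies, the setting, unless another is named: electronic energy, ωB97M-V/def2-TZVP//B3LYP-D3(BJ)/def2-SVP, the gas phase, with a barrier measured from the separated molecules. The calculation gives the step an 8.5 kcal/mol barrier in electronic energy above the separated molecules at ωB97M-V/def2-TZVP//B3LYP-D3(BJ)/def2-SVP in the gas phase. On the height of the saddle point, the blind forecast of 15.0 kcal/mol for the barrier in electronic energy above the separated molecules at ωB97M-V/def2-TZVP//B3LYP-D3(BJ)/def2-SVP in the gas phase turned out 6.5 kcal/mol too high.

The same structures can also be taken to other levels of theory, and with the saddle point and the minima on both sides kept as optimised at B3LYP-D3(BJ)/def2-SVP, the barrier in electronic energy above the separated molecules in the gas phase comes to 5.7 kcal/mol at B3LYP-D3(BJ)/def2-SVP, 18.7 kcal/mol at B3LYP/6-31G(d), 8.9 kcal/mol at M06-2X/6-311+G(d,p) and 8.5 kcal/mol at ωB97M-V/def2-TZVP. Two shifts mark the distance from the level that made the geometries. Set against B3LYP-D3(BJ)/def2-SVP, B3LYP/6-31G(d)//B3LYP-D3(BJ)/def2-SVP raises the barrier, counted from the separated molecules, by 13.0 kcal/mol; both barriers are in electronic energy in the gas phase. In the next case, Set against B3LYP-D3(BJ)/def2-SVP, M06-2X/6-311+G(d,p)//B3LYP-D3(BJ)/def2-SVP raises the barrier, counted from the separated molecules, by 3.2 kcal/mol; both barriers are in electronic energy in the gas phase.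

The step ends at the ring `C[C@]1(c2ncco2)CSN=C1c1ccccc1`. The path has a reaction energy that comes to -39.7 kcal/mol in electronic energy between the minima at the two ends of the path at ωB97M-V/def2-TZVP//B3LYP-D3(BJ)/def2-SVP in the gas phase. The calculation finds a reaction energy that comes to -28.6 kcal/mol in electronic energy between the minima at the two ends of the path at B3LYP-D3(BJ)/def2-SVP in the gas phase. The step shows a reaction energy that comes to -47.5 kcal/mol in electronic energy between the separate, relaxed molecules of the two sides at ωB97M-V/def2-TZVP//B3LYP-D3(BJ)/def2-SVP in the gas phase. The blind forecast of -48.0 kcal/mol for the reaction energy in electronic energy between the separate, relaxed molecules of the two sides at ωB97M-V/def2-TZVP//B3LYP-D3(BJ)/def2-SVP in the gas phase turned out 0.5 kcal/mol too low, which counts as a hit.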